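Notes to self, starting from the groups on the reacting atoms. In `c1ccc([C:6]#[N+:1][CH2-:9])cc1`, C6 carries a phenyl ring and is triple-bonded to N1, and N1 is singly bonded to C9, a methylene end. N1 bears the formal plus charge and C9 the formal minus. In `Fc1ccc([C:2]#[CH:3])cc1`, C2 carries a phenyl ring with a fluorine para to the alkyne, and C3, at the other end of the triple bond, carries one hydrogen. The two sides as drawn: `c1ccc([C:6]#[N+:1][CH2-:9])cc1.Fc1ccc([C:2]#[CH:3])cc1>>Fc1ccc([C:2]2=[CH:3][C:6](c3ccccc3)=[N:1][CH2:9]2)cc1`. As drawn, from left to right, this step is a 1,3-dipolar cycloaddition of a nitrile ylide to an alkyne.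

The left side is two separate molecules, the nitrile ylide and the alkyne. The right side is one molecule, `Fc1ccc([C:2]2=[CH:3][C:6](c3ccccc3)=[N:1][CH2:9]2)cc1`, with a five-membered ring of four carbons and one nitrogen, and it has no formal charges. Two bonds are new on the product side. C6-C3 forms, joining the phenyl-bearing carbon of the ylide to the hydrogen-bearing carbon of the alkyne. C9-C2 forms, joining the methylene end to the aryl-bearing carbon of the alkyne. No bond is drawn as broken. C3-C2 is triple in the alkyne and drawn double in the product. The carbon-nitrogen triple bond of the ylide is likewise drawn double in the product. In the product, C2 has three carbon neighbours: C3, C9 and the aryl ring's carbon. C3 has C2, C6 and its hydrogen as neighbours, and N1 has C6 and C9 and carries no hydrogen.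

One set of geometries, optimised at B3LYP-D3(BJ)/def2-SVP, serves both levels; a reaction energy is the difference between the separate, relaxed molecules of the two sides; the energies are electronic, in the gas phase. At B3LYP/def2-SVP this step's reaction energy is -87.0 kcal/mol; at B3LYP-D3(BJ)/def2-SVP it is -94.4 kcal/mol; the shift is -7.4 kcal/mol. In this class, with 296 steps counted, the shift has its median at -7.3 kcal/mol; -9.4 kcal/mol to -5.8 kcal/mol holds eight of ten; among those counted, this step lies inside that span. For a further step of this class, its reaction energy at B3LYP/def2-SVP less 7.3 kcal/mol stands for the one at B3LYP-D3(BJ)/def2-SVP, allowing 2.1 kcal/mol, that span's farthest reach from its median; that margin is on the change of level alone. This step by the rule: -87.0 kcal/mol less 7.3 kcal/mol comes to -94.3 kcal/mol; the value computed at B3LYP-D3(BJ)/def2-SVP is -94.4 kcal/mol, 0.1 kcal/mol away, inside the margin.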